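Look at the groups around the reacting atoms in `CC(C)O[C:9]1=[C:5](C)[O:1][C:7](=[O:2])[C:3]1=[O:6]>>CC(C)O[C:9]([C:5](C)=[O:1])=[C:3]=[O:6].[C-:7]#[O+:2]`. C7 carries the carbonyl oxygen O2 and sits in the ring between O1 and C3. C3 carries a carbonyl oxygen of its own, O6. C9, its neighbour, carries the isopropoxy group, and C5 carries the methyl group and is joined to O1.

What has to go? Two bonds break, O1-C7 and C7-C3, and C7 leaves with O2 as carbon monoxide, with C7-O2 rising to a triple bond. What happens to the atoms left behind? O1-C5 rises to a double bond, C9-C5 drops to a single bond, and C3-C9 rises to a double bond, which gives you the ketene carbon C3 holding O6. As drawn, from left to right, this step is a loss of carbon monoxide from a furan-2,3-dione to an alpha-oxoketene.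

How high should the climb be? The forecaster assumed that moderate heating would be enough for this step, and it inferred its barrier from that.

And what should the balance of bonds be? The forecaster reasoned that a strong carbon-carbon bond and a carbon-oxygen bond of the ring would be lost. It argued that the tighter bond in carbon monoxide and the new ketene pi bonds would repay them only in part. It also expected some relief from opening the ring and from parting the two adjacent carbonyls. The forecaster concluded that the step would cost energy on this surface.

Now you need a convention. Unless something else is named, an energy here is an electronic energy at ωB97M-V/def2-TZVP on geometries from B3LYP-D3(BJ)/def2-SVP in the gas phase, and a barrier is counted from the reactant at its lowest located minimum.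

How high is the climb, then? The calculation arrives at a barrier of 32.5 kcal/mol in electronic energy above the reactant at its lowest located minimum at ωB97M-V/def2-TZVP//B3LYP-D3(BJ)/def2-SVP in the gas phase. The blind forecast of 31.0 kcal/mol for the barrier in electronic energy above the reactant at its lowest located minimum at ωB97M-V/def2-TZVP//B3LYP-D3(BJ)/def2-SVP in the gas phase was 1.5 kcal/mol too low, which counts as a hit.

From where else can you count? There is a second starting point, the minimum at the reactant end of the path. Counted from there, the climb comes out as a barrier of 32.4 kcal/mol in electronic energy above the minimum at the reactant end of the path at ωB97M-V/def2-TZVP//B3LYP-D3(BJ)/def2-SVP in the gas phase.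

Next, keep the geometries and change the level. On the geometries optimised at B3LYP-D3(BJ)/def2-SVP, the saddle point's and those of the minima on both sides, the barrier in electronic energy above the reactant at its lowest located minimum in the gas phase comes to 33.8 kcal/mol at B3LYP-D3(BJ)/def2-SVP, 31.8 kcal/mol at B3LYP-D3(BJ)/6-31G(d), 41.4 kcal/mol at PBE0-D3(BJ)/def2-SVP, 38.3 kcal/mol at PBE0-D3(BJ)/def2-TZVP and 32.5 kcal/mol at ωB97M-V/def2-TZVP.

Now set each change against the level of the geometries. Begin with the same functional on another basis: set against B3LYP-D3(BJ)/def2-SVP, B3LYP-D3(BJ)/6-31G(d)//B3LYP-D3(BJ)/def2-SVP lowers the barrier, counted from the reactant at its lowest located minimum, by 2.0 kcal/mol, both in electronic energy in the gas phase. Change the functional, and set against B3LYP-D3(BJ)/def2-SVP, PBE0-D3(BJ)/def2-SVP//B3LYP-D3(BJ)/def2-SVP raises the barrier, counted from the reactant at its lowest located minimum, by 7.6 kcal/mol, both in electronic energy in the gas phase. Keep that functional on the other basis, and set against B3LYP-D3(BJ)/def2-SVP, PBE0-D3(BJ)/def2-TZVP//B3LYP-D3(BJ)/def2-SVP raises the barrier, counted from the reactant at its lowest located minimum, by 4.5 kcal/mol, both in electronic energy in the gas phase.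

Where does the step lead? The path has a reaction energy in electronic energy between the minima at the two ends of the path at B3LYP-D3(BJ)/def2-SVP in the gas phase that comes to 26.2 kcal/mol. It also has a reaction energy in electronic energy between the minima at the two ends of the path at ωB97M-V/def2-TZVP//B3LYP-D3(BJ)/def2-SVP in the gas phase that comes to 19.5 kcal/mol. The step ends with a reaction energy in electronic energy between the separate, relaxed molecules of the two sides at ωB97M-V/def2-TZVP//B3LYP-D3(BJ)/def2-SVP in the gas phase that comes to 21.9 kcal/mol. The blind forecast of 6.0 kcal/mol for the reaction energy in electronic energy between the separate, relaxed molecules of the two sides at ωB97M-V/def2-TZVP//B3LYP-D3(BJ)/def2-SVP in the gas phase was 15.9 kcal/mol too low.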